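Notes to self on one saddle point at several levels.

Start with the drawing: `C/[N:8]=[N+:4](\C)[N-:7]C1CC1.C[CH:1]=[CH2:2]>>C[N:8]1[N:4](C)[N:7](C2CC2)[C@@H:1](C)[CH2:2]1`. N8 carries a methyl group. N4, the middle nitrogen, carries a methyl group and the formal plus charge. N7 carries a cyclopropyl group and the formal minus charge. On the alkene, C1 carries a methyl group and C2 is the methylene end. Two bonds form, N8-C2 and N7-C1, and C2-C1 drops to a single bond, as does N8-N4. The methyl-bearing C1 is joined to N7, so in the product it stands next to the cyclopropyl-bearing nitrogen. The product ring has five members, N8, N4, N7, C1 and C2, and no formal charges are drawn on it.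

The step drawn here, read from left to right, is a 1,3-dipolar cycloaddition of an azimine to an alkene.

At the saddle point the reacting atoms form a ring of five atoms, and the transition state is endo. The saddle point and the minima on both sides were optimised at B3LYP-D3(BJ)/def2-SVP in gas phase. Every other level here is a single point on those geometries.

Open questions for later me: how high is this barrier at each level, and how far does the number shift between the geometry's own level and each of the others? What does the dispersion term do on its own?

For the energies: unless the sentence names something else, read every energy as electronic energy at B3LYP-D3(BJ)/def2-SVP in the gas phase and every barrier as measured from the separated molecules.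

The step has a barrier of 13.2 kcal/mol above the separated molecules, in electronic energy at B3LYP-D3(BJ)/def2-SVP in the gas phase. With the dispersion term taken away, the calculation has a barrier of 22.6 kcal/mol above the separated molecules, in electronic energy at B3LYP/def2-SVP//B3LYP-D3(BJ)/def2-SVP in the gas phase. The next single point brings a barrier of 18.1 kcal/mol above the separated molecules, in electronic energy at M06-2X/def2-TZVP//B3LYP-D3(BJ)/def2-SVP in the gas phase. The last one brings a barrier of 17.8 kcal/mol above the separated molecules, in electronic energy at ωB97M-V/def2-TZVP//B3LYP-D3(BJ)/def2-SVP in the gas phase.

Now the two sides of the step, in the same order of levels. The ring closure comes with a reaction energy that comes to -34.8 kcal/mol between the separate, relaxed molecules of the two sides, in electronic energy at B3LYP-D3(BJ)/def2-SVP in the gas phase. Next stands a reaction energy that comes to -26.2 kcal/mol between the separate, relaxed molecules of the two sides, in electronic energy at B3LYP/def2-SVP//B3LYP-D3(BJ)/def2-SVP in the gas phase. Then comes a reaction energy that comes to -36.8 kcal/mol between the separate, relaxed molecules of the two sides, in electronic energy at M06-2X/def2-TZVP//B3LYP-D3(BJ)/def2-SVP in the gas phase. The last entry for these notes is a reaction energy that comes to -38.5 kcal/mol between the separate, relaxed molecules of the two sides, in electronic energy at ωB97M-V/def2-TZVP//B3LYP-D3(BJ)/def2-SVP in the gas phase.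

Back to the saddle point, for the shifts against the geometry's own level. At B3LYP-D3(BJ)/def2-SVP, in electronic energy, the D3(BJ) dispersion term lowers the barrier, counted from the separated molecules, by 9.4 kcal/mol. On to the first of the other two levels: going from B3LYP-D3(BJ)/def2-SVP to M06-2X/def2-TZVP//B3LYP-D3(BJ)/def2-SVP, in electronic energy in the gas phase, raises the barrier, counted from the separated molecules, by 4.9 kcal/mol. And for the second: going from B3LYP-D3(BJ)/def2-SVP to ωB97M-V/def2-TZVP//B3LYP-D3(BJ)/def2-SVP, in electronic energy in the gas phase, raises the barrier, counted from the separated molecules, by 4.6 kcal/mol.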